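The forecaster had the two structures, the bonds that change, the level and the medium, and nothing else: no energy, no distance and no bond order from the calculation. The reaction as drawn is `COC[N:1]=[N+:6]=[N-:8].C1COC([C:7]#[CH:5])O1>>COC[n:1]1[n:6][n:8][c:7](C2OCCO2)[cH:5]1`. As drawn, from left to right, this step is a 1,3-dipolar cycloaddition of an azide to an alkyne. Partner A is `COC[N:1]=[N+:6]=[N-:8]`, which bears N1, N6 and N8, and partner B is `[CH:5]#[C:7]C1OCCO1`, which bears C5 and C7.

The drawing shows plenty. N1 carries the methoxymethyl group, C7 carries the dioxolane acetal, and C5 is the alkyne end that keeps its hydrogen. The new bonds are N1-C5 and N8-C7, so a five-membered ring of N1, N6, N8, C7 and C5 closes.

From there the forecaster worked toward a barrier. It reasoned that neither partner was strongly activated. The forecaster thought the methoxymethyl group would leave the azide much like a plain alkyl azide. The acetal on C7 was thought to lower the alkyne orbitals a little. The forecaster expected the cost of bending the linear azide and alkyne toward the ring to be the main part of the barrier. It concluded that the weak help from the acetal should trim that barrier only slightly, and it inferred a figure above the complex of the two partners from that. The forecaster pictured both forming bonds still long at the transition state. The forecaster concluded that the transition state would be central on the path.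

Now to the calculation, and to the geometry before any energy. At the saddle point the reacting atoms form a ring of five atoms. This structure carries a single imaginary frequency of 407i cm-1, and the path runs in one stage.

Next, the distances across the two gaps. The optimised structure has N1-C5 at 2.18 Å at the transition state. The forecast of 2.18 Å for N1-C5 came out exactly right, which counts as a hit. On the carbon bearing the acetal, the structure shows N8-C7 at 2.19 Å. The forecast of 2.32 Å for N8-C7 came out 0.13 Å too long, which counts as a hit. For scale, the finished ring has N1-C5 at 1.36 Å at the product end of the path and N8-C7 at 1.36 Å.

Distances alone leave open how much bonding has really happened at the saddle point, so bond orders come in here. The bond orders are of Wiberg's kind, in the IAO basis and the charges are IAO charges, at B3LYP-D3(BJ)/def2-SVP. The new contacts show N1-C5 with a bond order of 0.28 at the transition state and N8-C7 with a bond order of 0.28. Inside the partners, the structure keeps N1-N6 with a bond order of 1.44, N6-N8 with a bond order of 2.16 and C5-C7 with a bond order of 2.54. Turning to progress along the path, the two forming bonds have made 22% of their change in bond order on average, and at the transition state, N1-C5 and N8-C7 are about equally far along. The blind forecast that the transition state would be central does not hold: this is an early transition state.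

That leaves the energy, which is what a chemist planning this step wants to see. Energies are given in electronic energy at ωB97M-V/def2-TZVP//B3LYP-D3(BJ)/def2-SVP in the gas phase and a barrier is counted from the complex of the two partners, unless something else is named. Across the step the calculation reports a -71.2 kcal/mol reaction energy at ωB97M-V/def2-TZVP//B3LYP-D3(BJ)/def2-SVP in the gas phase, in electronic energy, between the minima at the two ends of the path. To get there the partners have to clear a 22.1 kcal/mol barrier at ωB97M-V/def2-TZVP//B3LYP-D3(BJ)/def2-SVP in the gas phase, in electronic energy, above the complex of the two partners. The blind forecast of 26.0 kcal/mol for the barrier in electronic energy above the complex of the two partners at ωB97M-V/def2-TZVP//B3LYP-D3(BJ)/def2-SVP in the gas phase came out 3.9 kcal/mol too high.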